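`CCC(=O)[C@@H:9]([CH:2]=[CH2:3])[O:5][C:1]#[N:7]`

Six atoms carry every change in this rearrangement: at the saddle point C9, C2, C3, N7, C1 and O5 make up a ring of six reacting atoms, with the propanoyl carbonyl group s-cis to the forming C9-C2 double bond. The reactant `CCC(=O)[C@@H:9]([CH:2]=[CH2:3])[O:5][C:1]#[N:7]` holds a cyanate group bound through O5 to C9, and C9 also bears the vinyl group made of C2 and C3 and the propanoyl group. The product `CCC(=O)/[CH:9]=[CH:2]\[CH2:3][N:7]=[C:1]=[O:5]` is an isocyanate whose nitrogen is attached to C3. Reading one drawing against the other gives the list of events. N7-C3 forms. O5-C9 breaks. C9-C2 rises to a double bond, while C2-C3 drops to a single bond. Within the migrating group, C1-O5 rises to a double bond, and the triple bond between N7 and C1 is drawn as a double bond on the product side. The propanoyl group takes no part in the ring, and in the product it stands next to the new double bond of C9 and C2.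

The saddle point and the minima on both sides of it were optimised at B3LYP-D3(BJ)/def2-SVP in the gas phase; every other level discussed below enters as a single point on those geometries. Two questions are open. How high is the barrier at each of these levels? And how much energy separates reactant and product at each?

One convention comes before the energies: unless something else is named, an energy here is an electronic energy at B3LYP-D3(BJ)/def2-SVP in the gas phase, and a barrier is counted from the reactant at its lowest located minimum. For the climb to the saddle point, the barrier in electronic energy above the reactant at its lowest located minimum in the gas phase, always with the saddle point and the minima on both sides as optimised at B3LYP-D3(BJ)/def2-SVP, comes to 13.2 kcal/mol at B3LYP-D3(BJ)/def2-SVP, 13.5 kcal/mol at B3LYP/6-31G(d), 11.7 kcal/mol at B3LYP-D3(BJ)/6-31G(d), 21.7 kcal/mol at M06-2X/6-31G(d), 17.0 kcal/mol at PBE0-D3(BJ)/def2-SVP and 16.3 kcal/mol at PBE0-D3(BJ)/def2-TZVP.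

The reaction energies make a separate set. The geometry's own level yields a reaction energy in electronic energy between the separate, relaxed molecules of the two sides at B3LYP-D3(BJ)/def2-SVP in the gas phase that comes to -35.4 kcal/mol. Next stands a reaction energy in electronic energy between the separate, relaxed molecules of the two sides at B3LYP/6-31G(d)//B3LYP-D3(BJ)/def2-SVP in the gas phase that comes to -34.3 kcal/mol. With the dispersion term in the name, the calculation has a reaction energy in electronic energy between the separate, relaxed molecules of the two sides at B3LYP-D3(BJ)/6-31G(d)//B3LYP-D3(BJ)/def2-SVP in the gas phase that comes to -32.9 kcal/mol. Then comes a reaction energy in electronic energy between the separate, relaxed molecules of the two sides at M06-2X/6-31G(d)//B3LYP-D3(BJ)/def2-SVP in the gas phase that comes to -28.8 kcal/mol. The two remaining single points supply a reaction energy in electronic energy between the separate, relaxed molecules of the two sides at PBE0-D3(BJ)/def2-SVP//B3LYP-D3(BJ)/def2-SVP in the gas phase that comes to -37.4 kcal/mol and a reaction energy in electronic energy between the separate, relaxed molecules of the two sides at PBE0-D3(BJ)/def2-TZVP//B3LYP-D3(BJ)/def2-SVP in the gas phase that comes to -34.4 kcal/mol.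

What remains is the distance of each barrier from that of the geometry's own level, taken in the same order. Set against B3LYP-D3(BJ)/def2-SVP, B3LYP/6-31G(d)//B3LYP-D3(BJ)/def2-SVP moves the barrier, counted from the reactant at its lowest located minimum, by 0.3 kcal/mol, which counts as about the same, both in electronic energy in the gas phase. Set against B3LYP-D3(BJ)/def2-SVP, B3LYP-D3(BJ)/6-31G(d)//B3LYP-D3(BJ)/def2-SVP lowers the barrier, counted from the reactant at its lowest located minimum, by 1.5 kcal/mol, both in electronic energy in the gas phase. Set against B3LYP-D3(BJ)/def2-SVP, M06-2X/6-31G(d)//B3LYP-D3(BJ)/def2-SVP raises the barrier, counted from the reactant at its lowest located minimum, by 8.4 kcal/mol, both in electronic energy in the gas phase. Set against B3LYP-D3(BJ)/def2-SVP, PBE0-D3(BJ)/def2-SVP//B3LYP-D3(BJ)/def2-SVP raises the barrier, counted from the reactant at its lowest located minimum, by 3.8 kcal/mol, both in electronic energy in the gas phase. Set against B3LYP-D3(BJ)/def2-SVP, PBE0-D3(BJ)/def2-TZVP//B3LYP-D3(BJ)/def2-SVP raises the barrier, counted from the reactant at its lowest located minimum, by 3.1 kcal/mol, both in electronic energy in the gas phase.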